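`C[C:2]#[N+:7][CH-:5]/[C:4](C)=[N:1]/C(F)F`

Four bonds claim your attention here, C2-N1, C5-C4, C2-N7 and C4-N1, and you read them off the reaction as drawn: `C[C:2]#[N+:7][CH-:5]/[C:4](C)=[N:1]/C(F)F>>C[c:2]1[n:7][cH:5][c:4](C)[n:1]1C(F)F`. As drawn, from left to right, this step is a ring closure of a C-imidoyl nitrile ylide to an imidazole.

What do you have in the reactant? Follow the open chain of reacting atoms: C2, N7, C5, C4, N1. C2 carries a methyl group and is joined to N7 by a triple bond. N7 has two neighbours, C2 and C5, and it bears the formal positive charge. C5 carries one hydrogen and bears the formal negative charge, and the drawn molecule is neutral overall, with its two charges on adjacent atoms. C4 carries the second methyl group and stands in a double bond to N1. N1 carries the difluoromethyl group, with two fluorine atoms and one hydrogen on its carbon, and it is the other end of the chain.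

Now, where does the new bond go? Look at the two ends of the chain, C2 and N1: C2-N1 forms, and it is the one new bond of the step. Does anything leave? No: reactant and product hold the same atoms, and no bond breaks. What happens to the other three bonds? C2-N7 drops to a double bond. C5-C4 rises to a double bond. C4-N1 drops to a single bond.

What do you hold in the product? A five-membered ring of C2, N7, C5, C4 and N1, free of formal charges. N1 is now bonded to two ring carbons, C2 and C4, and still bears the difluoromethyl group, while N7 stands in the ring with no substituent. The two methyl groups stay on C2 and C4, and C5 keeps its hydrogen.

Barriers from the reactant at its lowest located minimum, in electronic energy, in the gas phase, on geometries optimised at B3LYP-D3(BJ)/def2-SVP. +0.9 kcal/mol: by so much this step's barrier moves from B3LYP-D3(BJ)/def2-SVP, 1.3 kcal/mol, to B3LYP-D3(BJ)/def2-TZVP, 2.2 kcal/mol. That move has a median of +0.4 kcal/mol in its class (43 steps computed alike) and runs from -0.1 kcal/mol to +0.7 kcal/mol in eight of ten: this step lies over the upper end of that span. The class's median move, +0.4 kcal/mol, is small: what counts on a next step of this class computed alike is the allowance: the barrier at B3LYP-D3(BJ)/def2-SVP with the median added came within 0.5 kcal/mol of the barrier at B3LYP-D3(BJ)/def2-TZVP in eight of ten or more of these steps. On this step itself 1.3 kcal/mol with the median added gives 1.7 kcal/mol, 0.5 kcal/mol from the 2.2 kcal/mol at B3LYP-D3(BJ)/def2-TZVP: within that allowance; that allowance is the span's longer side: a step can lie beyond the nearer end of the span and within the allowance; taken as it is, the barrier at B3LYP-D3(BJ)/def2-SVP misses that at B3LYP-D3(BJ)/def2-TZVP by 0.9 kcal/mol; this step is itself among the 43 steps counted.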